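We begin with what the forecaster could see: the two structures, the bonds that change, the level, the medium and the question. What it could not see is any number of the calculation. Here is the step as drawn: `N#Cc1ccc([C:1]([C:8]2=[C:4]([CH3:6])CCC2)=[O:9])cc1>>N#Cc1ccc(/[C:1](=[C:8]2\CCC[C:4]2=[CH2:6])[OH:9])cc1`.

As drawn, from left to right, this step is a [1,5] sigmatropic shift of hydrogen from a methyl group, cis to the carbonyl group, to the oxygen of an enone or enal, giving a dienol.

Let us walk along the left-hand structure, `[CH3:6][C:4]1=[C:8]([C:1](=[O:9])c2ccc(C#N)cc2)CCC1`. A five-membered carbon ring carries a double bond between C4 and C8. C4 bears a methyl group, whose carbon is C6, and H6 is the hydrogen we follow. C8 bears the carbonyl carbon C1, and C1 carries O9 and a benzene ring with a cyano group in the para position. On the right-hand side stands `[CH2:6]=[C:4]1CCC/[C:8]1=[C:1](/[OH:9])c1ccc(C#N)cc1`. There the former H6 is bonded to O9, C4 carries a methylene group through C6, and C1 is joined to C8 by a double bond. H6-C6 breaks and H6-O9 forms. As drawn, C6-C4 rises to a double bond and C4-C8 drops to a single bond. C8-C1 rises to a double bond and C1-O9 drops to a single bond.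

All of that was handed to the forecaster. The open questions are how high the climb is and what the top of it looks like.

The forecaster pictured a cyclic transition state in which the hydrogen would pass from C6 to O9 while the double bonds would shift in concert. The forecaster reasoned that a strong carbon-hydrogen bond would have to be largely broken during the shift. The hydrogen would then bridge C6 and O9 at distances outside a normal bond. The ring should hold C4 and C8 rigidly, and the ketone should be able to bring O9 near the methyl hydrogens. The forecaster judged that the geometry would cost little. The barrier was thought to come from the bond work itself. The forecaster reasoned that the dienol would be clearly less stable than the conjugated ketone. The forecaster concluded that the step would cost energy and that the transition state would sit closer to the product. The forecaster expected H6-C6 to be strongly stretched and H6-O9 to be fairly short already. It guessed a figure for the barrier and a length for each of these two bonds. The forecaster judged the transition state to be late.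

Now we turn to the calculation, and the energies need a convention. The setting, unless another is named: electronic energy, PBE0-D3(BJ)/def2-TZVP//B3LYP-D3(BJ)/def2-SVP, the gas phase, with a barrier measured from the reactant at its lowest located minimum.

For the climb out of the ketone, the calculation gives a 26.2 kcal/mol barrier above the reactant at its lowest located minimum, in electronic energy at PBE0-D3(BJ)/def2-TZVP//B3LYP-D3(BJ)/def2-SVP in the gas phase. The blind forecast of 41.0 kcal/mol for the barrier in electronic energy above the reactant at its lowest located minimum at PBE0-D3(BJ)/def2-TZVP//B3LYP-D3(BJ)/def2-SVP in the gas phase lies 14.8 kcal/mol over the calculated value.

The step as a whole carries a reaction energy of 10.1 kcal/mol between the reactant and the product, each at its lowest located minimum, in electronic energy at PBE0-D3(BJ)/def2-TZVP//B3LYP-D3(BJ)/def2-SVP in the gas phase.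

The rest of the board is geometry and charge. Take the carbon side of the migrating hydrogen. Here we have H6-C6 at 1.10 Å at the reactant end of the path and H6-C6 at 1.39 Å at the transition state. The forecast of 1.42 Å for H6-C6 is 0.03 Å longer than the calculated value and counts as a hit.

The oxygen side shows H6-O9 at 1.25 Å. The forecast of 1.22 Å for H6-O9 is 0.03 Å shorter than the calculated value and counts as a hit. We also note H6-O9 at 0.97 Å at the product end of the path.

Lengths are one measure, and we want a second one for the electrons. The bond orders are of Wiberg's kind, in the IAO basis and the charges are IAO charges, at B3LYP-D3(BJ)/def2-SVP. The two bonds to the hydrogen show H6-O9 with a bond order of 0.42 at the transition state and H6-C6 with a bond order of 0.44. In the carbon skeleton we have C6-C4 with a bond order of 1.37 and C4-C8 with a bond order of 1.35. Around the carbonyl carbon stand C8-C1 with a bond order of 1.34 and C1-O9 with a bond order of 1.37.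

The charges go in pairs on the board, reactant beside transition state. The hydrogen shows 0.15 e on H6 at the reactant end of the path and 0.27 e on H6 at the transition state. The methyl carbon shows -0.40 e on C6 at the reactant end of the path and -0.46 e on C6 at the transition state. The carbonyl oxygen shows -0.42 e on O9 at the reactant end of the path and -0.44 e on O9 at the transition state.

How far have the two bonds to the hydrogen come? H6-C6 has covered 55% of the way to its product bond order, and H6-O9 has covered 51% of the way to its product bond order. On average the two forming and breaking bonds stand at 53% of their change in bond order. At the transition state, H6-C6 and H6-O9 are about equally far along. The path runs in one stage.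

That leaves the look of the top of the climb. The blind forecast that the transition state would be late does not hold: this is a central transition state.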